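The question is which bonds change in the step `O=[C:4]=[N:9][C@H:7](O)[CH:5]=O>>O=[C:4]1[N:9]([CH:5]=O)[C@H:7]1O` and how far, and which way, the barrier of such a step is corrected.

A class here gathers steps in which the same bonds change; in this step a carbon-carbon bond forms, a carbon-nitrogen bond forms, a carbon-carbon bond breaks and a carbon-nitrogen double bond becomes a single bond; its fellow members are steps that start from one molecule, from a public data set, recomputed here. Membership goes by the changing bonds and by which of them share an atom, not by what else the molecule bears; the largest member has 10 non-hydrogen atoms.

As drawn, C7 is a stereocentre bearing one hydrogen, a hydroxyl group, the nitrogen N9 and the formyl carbon C5. N9 belongs to an isocyanate group: it is joined to C7 by a single bond and to C4 by a double bond, and C4 holds a second double bond to oxygen. C5 bears one hydrogen and a double bond to oxygen, and its remaining bond runs to C7. In the step, the formyl group leaves carbon for nitrogen: C7-C5 breaks and C5-N9 forms. C7 takes C4 as its new partner: C7-C4 forms, and N9-C4 drops to a single bond. At the saddle point, C4, N9, C5 and C7 form a ring of four atoms. What is new in the product `O=[CH:5][N:9]1[C:4](=O)[C@@H:7]1O` is a three-membered lactam ring of C4, N9 and C7. C4 is now a ring carbonyl carbon, N9 bears the formyl group as its third substituent, and C7 is bonded to both ring neighbours.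

Both barriers count from the minimum at the reactant end of the path, at B3LYP-D3(BJ)/def2-SVP in the gas phase, with geometries and harmonic frequencies of that level; in this class one molecule passes through the saddle point. To the electronic barrier is added the change in zero-point energy, the energy that a molecule's vibrations keep even at absolute zero. A correction of -1.9 kcal/mol leads from this step's barrier of 78.7 kcal/mol in electronic energy to 76.8 kcal/mol with zero-point energy. Among 99 steps of this class the correction runs from -3.3 kcal/mol to -1.5 kcal/mol in four cases of five, with -2.4 kcal/mol as its median; the step told here lies inside that range. Taking 2.4 kcal/mol off the electronic barrier of each of these steps gave the one with zero-point energy to within 0.9 kcal/mol in at least four cases in five: the margin to keep. The rule's answer for this step is 76.3 kcal/mol, the calculated barrier 76.8 kcal/mol; they part by 0.5 kcal/mol: inside the margin.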